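Take a look at the step on the board: `O=C1CC[N+:9](=[CH2:3])[N-:5]1.C[C:1]#[C:7]c1ncco1>>C[C:1]1=[C:7](c2ncco2)[CH2:3][N:9]2CCC(=O)[N:5]21`. The forecaster pictured a cyclic three-atom dipole meeting the two carbons of an internal alkyne in one transition state. The step drawn here, read from left to right, is a 1,3-dipolar cycloaddition of an azomethine imine to an alkyne. Partner A is `[CH2:3]=[N+:9]1CCC(=O)[N-:5]1`, which bears C3, N5 and N9, and partner B is `C[C:1]#[C:7]c1ncco1`, which bears C1 and C7.

Read the drawing with me now. What is bonded to what? In partner A, C3 is a methylene end double-bonded to N9, and N9 is joined to N5, which sits beside the ring carbonyl. N9 carries the positive formal charge and N5 the negative one. In partner B, C1 carries the methyl group, C7 carries the oxazole ring, and a triple bond joins them. Which bonds must change? C3-C7 and N5-C1 form, C3-N9 drops to a single bond, and C7-C1 drops to a double bond. The product holds a new five-membered ring.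

What would you say from the drawing alone? The forecaster reasoned that acylation should temper the nucleophilic character of N5. It reasoned that the oxazole ring on C7 should make C1 the more electrophile-like end for that nitrogen, and that this should favour N5-C1. The forecaster argued that the small methylene at C3 could approach C7 with ease, and, mistakenly, that a carbon-carbon bond should form at a shorter distance by nature, though such a bond is normally longer than a carbon-nitrogen one. What should come of two opposite pulls? The forecaster expected C3-C7 to be slightly shorter than N5-C1 at the saddle point. With both bonds long and the alkyne only partly bent, the transition state should sit near the middle of the path. And the height? The forecaster argued that an internal alkyne with two substituents should add to the barrier, and that a dipole tempered by its acyl group should add to it as well. The loss of alkyne pi bonding and the conjugation of the oxazole ring should each add a further cost.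

Now go to the saddle point. How long are the two forming bonds there? The optimised structure has a C3-C7 distance of 2.17 Å at the transition state. The forecast of 2.25 Å for C3-C7 turned out 0.08 Å too long, which counts as a hit. At the nitrogen end the calculation has an N5-C1 distance of 2.34 Å. The forecast of 2.32 Å for N5-C1 turned out 0.02 Å too short, which counts as a hit. You can hold these against the finished ring, with a C3-C7 distance of 1.52 Å at the product end of the path and an N5-C1 distance of 1.39 Å.

Lengths are one measure and bond orders are another, and charges are IAO charges and bond orders are Wiberg bond orders in the IAO basis, at B3LYP-D3(BJ)/def2-SVP. How far have the bonds come? In the same structure you read a C3-C7 bond order of 0.33 at the transition state and an N5-C1 bond order of 0.23. The partners' old bonds stand at a C3-N9 bond order of 1.41 and a C7-C1 bond order of 2.33. C3-C7 has covered 33% of the way to its product bond order, and N5-C1 has covered 21% of the way to its product bond order. The two forming bonds have made 27% of their change in bond order on average, with a synchronicity of 0.78 at the transition state. The blind forecast that the transition state would be central does not hold: this is an early transition state.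

And the charge? Partner A has given up 0.05 e of charge at the transition state, and partner B has taken up 0.05 e of charge at the transition state. Between the frontier orbitals, the gap from the HOMO of partner A to the LUMO of partner B at B3LYP-D3(BJ)/def2-SVP, 5.2 eV, is larger than the gap from the HOMO of partner B to the LUMO of partner A at B3LYP-D3(BJ)/def2-SVP, 4.7 eV.

How high is the climb? Unless something else is named, barriers are counted from the complex of the two partners and given in electronic energy, in the gas phase, at ωB97M-V/def2-TZVP//B3LYP-D3(BJ)/def2-SVP. The path has a single stage. The whole step comes with a reaction energy of -52.6 kcal/mol at ωB97M-V/def2-TZVP//B3LYP-D3(BJ)/def2-SVP in the gas phase, in electronic energy, between the minima at the two ends of the path. Going from the gas phase to a conductor-like polarizable continuum model of acetonitrile at B3LYP-D3(BJ)/def2-SVP, in electronic energy, raises the barrier, counted from the complex of the two partners, by 1.2 kcal/mol. Now the barrier itself. Keeping the structures of the saddle point and of the minima on both sides as B3LYP-D3(BJ)/def2-SVP gave them, the barrier in electronic energy above the complex of the two partners in the gas phase is 15.1 kcal/mol at B3LYP-D3(BJ)/def2-SVP, 14.0 kcal/mol at B3LYP-D3(BJ)/6-31G(d), 17.5 kcal/mol at M06-2X/def2-TZVP, 18.7 kcal/mol at ωB97X-D/def2-TZVP and 16.7 kcal/mol at ωB97M-V/def2-TZVP. The blind forecast of 18.5 kcal/mol for the barrier in electronic energy above the complex of the two partners at ωB97M-V/def2-TZVP//B3LYP-D3(BJ)/def2-SVP in the gas phase turned out 1.8 kcal/mol too high, which counts as a hit.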